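In the reaction `C[S@@:7](=O)[O:3][CH2:8][C:2](Oc1ccccc1)=[CH2:1]>>C[S@:7](=O)([CH2:1][C:2](Oc1ccccc1)=[CH2:8])=[O:3]`, a methyl group, a doubly bonded oxygen and O3 sit on the sulfur S7, while a phenoxy group sits on C2, the carbon next to both C1 and C8. The step drawn here, read from left to right, is a [2,3] rearrangement of an allyl sulfinate to an allyl sulfone. The reactant, `[CH2:1]=[C:2]([CH2:8][O:3][S@@:7](C)=O)Oc1ccccc1`, has three neighbours on S7. Its O3 links S7 to the methylene carbon C8, C8 is singly bonded to C2, and C2 carries a double bond to the terminal methylene carbon C1. These atoms make up a chain of five: S7, O3, C8, C2, C1. The product, `[CH2:8]=[C:2]([CH2:1][S:7](C)(=O)=[O:3])Oc1ccccc1`, is a sulfone with four neighbours on S7: the methyl group, two oxygens and C1. C1-S7 is the new bond, and it joins the two ends of the chain. C8-O3 is lost, which leaves C8 with no oxygen neighbour. O3-S7 rises to a double bond, and S7 then bears two doubly bonded oxygens. C1-C2 drops to a single bond, and C1 becomes a methylene carbon between S7 and C2. C2-C8 rises to a double bond, and C8 becomes the terminal methylene carbon of the product. Both levels are run on one set of geometries, from B3LYP-D3(BJ)/def2-SVP; reaction energies are differences between the reactant and the product, each at its lowest located minimum; all energies are electronic energies in the gas phase. For this step the calculation gives a reaction energy of 1.2 kcal/mol at B3LYP-D3(BJ)/def2-SVP and of -13.2 kcal/mol at ωB97M-V/def2-TZVP; that is a shift of -14.4 kcal/mol; the reaction energy's sign turns between the two levels. For this class (97 counted steps), the median shift is -14.6 kcal/mol, with eight of ten between -15.5 kcal/mol and -13.5 kcal/mol; this step is among those counted and lies inside that span. With a further step of this class in hand, take 14.6 kcal/mol off its reaction energy at B3LYP-D3(BJ)/def2-SVP to estimate the one at ωB97M-V/def2-TZVP, with a margin of 1.1 kcal/mol (how far that span reaches from its median); what the margin covers is the shift's spread among the counted steps, not the error of either level. On this step: 1.2 kcal/mol less 14.6 kcal/mol gives -13.4 kcal/mol, where ωB97M-V/def2-TZVP gives -13.2 kcal/mol; the difference, 0.2 kcal/mol, is inside the margin.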